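`N[C:8](=O)[N+:1]([C:7](=[CH2:3])[CH2-:5])=[CH2:2]`

C5-C8 has to be made and C8-N1 broken in `N[C:8](=O)[N+:1]([C:7](=[CH2:3])[CH2-:5])=[CH2:2]>>N[C:8](=O)[CH2:5][C:7](=[CH2:3])[N:1]=[CH2:2]`: what does this step do to the molecule, and what barrier belongs to it?

A carbon-carbon bond forms and a carbon-nitrogen bond breaks: this step and the other members of its class, steps that start from one molecule, taken from a public data set and computed anew, share this pattern of bonds. The sorting looks at the changing bonds and at which of them share an atom, at nothing beyond in the molecule; the members hold up to 10 non-hydrogen atoms.

Start with the reactant, a single open-chain molecule with two formal charges on it: plus on N1 and minus on C5. N1 carries three neighbours. C2 is a methylene end joined to it by a double bond. C8 is a carbonyl carbon that also bears an amino group. C7 is the third neighbour, and it holds a doubly bonded methylene end, C3, and the negatively charged methylene carbon C5. Read along the bonds and the path runs C8, N1, C7, C5, with C8 and C5 at its two ends and no bond between them. The step joins those two ends: C5-C8 forms and C8-N1 breaks, and the carbonyl carbon, with its oxygen and amino group, passes from N1 to C5. In the product, C5 is a neutral methylene carbon between C7 and C8, and N1 is a neutral nitrogen with two neighbours, C7 and C2. The formal charges are gone.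

Gas phase, electronic energies, barriers from the minimum at the reactant end of the path; the geometries come from B3LYP-D3(BJ)/def2-SVP. From B3LYP-D3(BJ)/def2-SVP to ωB97M-V/def2-TZVP this step's barrier goes from 17.0 kcal/mol to 13.8 kcal/mol: by -3.2 kcal/mol. Over 155 steps of the class, computed alike, that change has a median of +0.3 kcal/mol; its middle eight tenths run from -5.1 kcal/mol to +6.3 kcal/mol: this step lies inside that span. In the median the class hardly moves, by +0.3 kcal/mol: what matters is the allowance; for a next step of this class computed alike, add the class's median to its barrier at B3LYP-D3(BJ)/def2-SVP and allow 6.0 kcal/mol either way for the barrier at ωB97M-V/def2-TZVP: the sum lay that near in eight of ten or more of the steps counted. Two distances for this step: 3.2 kcal/mol between its barriers at B3LYP-D3(BJ)/def2-SVP and at ωB97M-V/def2-TZVP as they stand, 3.5 kcal/mol once the median is added (17.3 kcal/mol): the latter is within the allowance; on this step the median added makes the miss larger, not smaller. This step belongs to the 155 steps counted.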